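How high is the saddle point of this step, and where between its two ends does it lie?

The step as drawn: `C[B@@H-:4](c1ccccc1)[N+:5](C)=[CH2:7]>>C[B:4](c1ccccc1)[N:5](C)[CH3:7]`. As drawn, from left to right, this step is a hydride shift from boron to carbon in the Lewis adduct of a borane and an imine. The step starts from the Lewis adduct of the borane and the imine, and the B-N bond stays; the saddle point and the path are computed here for that adduct alone, in the gas phase.

Reading the left side: B4 carries a methyl group, a phenyl ring, H4 and N5, and bears a formal negative charge. N5 bears a formal positive charge, carries a methyl group of its own and is double-bonded to C7, a methylene end. On the right both formal charges are gone, and C7 has become a second methyl group on N5. One bond forms, H4-C7, and one breaks, B4-H4. C7-N5 drops to a single bond. B4-N5 is drawn single on both sides.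

Open questions. How long are the reacting bonds at the saddle point? How much of the double bond between C7 and N5 remains there, and what does B4-N5 do? What happens to the charges on B4 and C7?

Start with lengths. The reactant has B4-H4 at 1.23 Å at the reactant end of the path, and the saddle point has 1.94 Å for H4-C7 and 1.27 Å for B4-H4 at the transition state.

Bond orders are Wiberg bond orders in the IAO basis and charges are IAO charges, at B3LYP-D3(BJ)/def2-SVP. H4-C7 has covered 11% of the way to its product bond order at the transition state, and B4-H4 has covered 19% of the way to its product bond order. On average the two forming and breaking bonds stand at 15% of their change in bond order. This is an early transition state, and along the path the bonds change in one stage.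

Around N5, the saddle point has a C7-N5 bond order of 1.53 at the transition state beside a B4-N5 bond order of 0.62.

Now the charges, atom by atom. The reactant has B4 with a charge of -0.04 e at the reactant end of the path and C7 with a charge of -0.07 e. The saddle point has B4 with a charge of 0.04 e at the transition state and C7 with a charge of 0.00 e.

Now the height. The setting, unless another is named: electronic energy, ωB97M-V/def2-TZVP//B3LYP-D3(BJ)/def2-SVP, the gas phase, with a barrier measured from the minimum at the reactant end of the path. For the climb, the calculation gives a barrier of 28.8 kcal/mol in electronic energy above the minimum at the reactant end of the path at ωB97M-V/def2-TZVP//B3LYP-D3(BJ)/def2-SVP in the gas phase.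

And where does the step end? It ends with a -32.6 kcal/mol reaction energy in electronic energy between the minima at the two ends of the path at ωB97M-V/def2-TZVP//B3LYP-D3(BJ)/def2-SVP in the gas phase.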